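What is "the barrier" of this step, when I keep seeing different numbers for one and the same saddle point?

Let us begin with the drawing: `CC(=O)N[c:2]1o[cH:7][cH:6][cH:1]1.C1COC([CH:5]=[O:4])O1>>CC(=O)N[C@:2]12O[C@H:7]([CH:6]=[CH:1]1)[C@@H:5](C1OCCO1)[O:4]2`. In the five-membered ring, C2 carries the acetamide nitrogen and stands beside the ring oxygen. C7, on the other side of that oxygen, carries a hydrogen. In the other molecule, C5 is the aldehyde carbon, O4 is its oxygen, and a dioxolane ring is attached to C5. The two bonds that form are C7-C5 and C2-O4. C5-O4 drops to a single bond, and C6-C1 rises to a double bond. At the transition state the reacting atoms form a ring of six atoms, on the exo path. As drawn, from left to right, this step is a hetero-Diels-Alder reaction of a diene with a heterodienophile.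

The forecaster reasoned that the ring would be reluctant to react because it would have to give up its aromatic character. A simple aldehyde should also be a weak partner for it. The forecaster thought that the nitrogen group on C2 would lower that cost by pushing electron density into the ring. The forecaster reasoned that two new sigma bonds would replace one carbon-oxygen pi bond and the aromatic stabilisation of the ring. It expected the step to release energy, with the bridged product and its acetal at C2 moderating that gain.

Now we need a convention: the level is ωB97M-V/def2-TZVP//B3LYP-D3(BJ)/def2-SVP in the gas phase, the energies are given in electronic energy and a barrier is counted from the separated molecules, unless something else is named. For this saddle point the calculation finds a 13.4 kcal/mol barrier in electronic energy above the separated molecules at ωB97M-V/def2-TZVP//B3LYP-D3(BJ)/def2-SVP in the gas phase. The blind forecast of 22.0 kcal/mol for the barrier in electronic energy above the separated molecules at ωB97M-V/def2-TZVP//B3LYP-D3(BJ)/def2-SVP in the gas phase was 8.6 kcal/mol too high.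

The zero can move, since two partners may first form a complex, and that minimum is a starting point of its own. The same saddle point also carries a 17.9 kcal/mol barrier in electronic energy above the complex of the two partners at ωB97M-V/def2-TZVP//B3LYP-D3(BJ)/def2-SVP in the gas phase. The gap between the two zeros has a value of its own at the level of the geometries. Counted from the complex of the two partners the barrier in electronic energy at B3LYP-D3(BJ)/def2-SVP in the gas phase is 7.7 kcal/mol higher than counted from the separated molecules. One caution: in a basis of this size each partner borrows the other's basis functions once the two are close, which lowers the complex and the transition state by a few kcal/mol against the separated molecules (basis-set superposition).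

Now hold the structures fixed and change the level of theory. Level after level on the same structures (the saddle point and the minima on both sides, from B3LYP-D3(BJ)/def2-SVP), the barrier in electronic energy above the separated molecules in the gas phase reads 9.8 kcal/mol at B3LYP-D3(BJ)/def2-SVP, 18.9 kcal/mol at B3LYP/6-31G(d), 15.5 kcal/mol at B3LYP-D3(BJ)/def2-TZVP, 10.9 kcal/mol at PBE0-D3(BJ)/def2-TZVP and 13.4 kcal/mol at ωB97M-V/def2-TZVP. Take the shifts one at a time. Set against B3LYP-D3(BJ)/def2-SVP, B3LYP/6-31G(d)//B3LYP-D3(BJ)/def2-SVP raises the barrier, counted from the separated molecules, by 9.1 kcal/mol; both barriers are in electronic energy in the gas phase. Next, set against B3LYP-D3(BJ)/def2-SVP, B3LYP-D3(BJ)/def2-TZVP//B3LYP-D3(BJ)/def2-SVP raises the barrier, counted from the separated molecules, by 5.7 kcal/mol; both barriers are in electronic energy in the gas phase. Finally, set against B3LYP-D3(BJ)/def2-SVP, PBE0-D3(BJ)/def2-TZVP//B3LYP-D3(BJ)/def2-SVP raises the barrier, counted from the separated molecules, by 1.1 kcal/mol; both barriers are in electronic energy in the gas phase.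

Where does the step lead? The path ends on a reaction energy that comes to -0.8 kcal/mol in electronic energy between the minima at the two ends of the path at ωB97M-V/def2-TZVP//B3LYP-D3(BJ)/def2-SVP in the gas phase. The geometry level reports a reaction energy that comes to 6.4 kcal/mol in electronic energy between the minima at the two ends of the path at B3LYP-D3(BJ)/def2-SVP in the gas phase. The calculation also reports a reaction energy that comes to -7.4 kcal/mol in electronic energy between the separate, relaxed molecules of the two sides at ωB97M-V/def2-TZVP//B3LYP-D3(BJ)/def2-SVP in the gas phase. The blind forecast of -10.0 kcal/mol for the reaction energy in electronic energy between the separate, relaxed molecules of the two sides at ωB97M-V/def2-TZVP//B3LYP-D3(BJ)/def2-SVP in the gas phase was 2.6 kcal/mol too low.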